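`C[C@H:5]1[S:1][CH:7]=[C:2]1c1ccco1>>C/[CH:5]=[C:2](\c1ccco1)[CH:7]=[S:1]`

`CC[C:2]1=[CH:7][S:1][C@H:5]1C>>CC/[C:2]([CH:7]=[S:1])=[CH:5]\C`

Read from left to right, both reactions drawn here are of one class: each is a four-electron ring opening of a 2H-thiete.

Handedness aside, the single change between the two structures is the group on C2: the 2-furyl member carries a furan ring there, joined through the ring carbon next to its oxygen, and the ethyl member carries a two-carbon chain. The rest of the two starting molecules is drawn alike, except for the opposite configuration at C5, which does not affect the barriers. Each is a four-membered ring of one sulfur and three carbons, with one double bond in the ring. S1 is bonded to C5 and C7, C7 is double-bonded to C2, and C2 is bonded to C5, which holds a methyl group and a hydrogen. In both reactions the ring bond S1-C5 breaks, and no bond forms between atoms that were apart. S1-C7 rises to a double bond, C7-C2 drops to a single bond, and C2-C5 rises to a double bond. C2 stays bonded to C7, C5 and its group; it stands next to C5, one end of the bond that breaks. Each product is an open-chain thioaldehyde, with S1 double-bonded to C7. C7 is attached to C2, which is double-bonded to C5, and the methyl group stays on C5.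

Both members' barriers are counted from the reactant at its lowest located minimum; each structure is the one optimised at B3LYP-D3(BJ)/def2-SVP, whatever the level of its energy; at 1.0 kcal/mol or less a gap counts as too close to call; the barriers are told in electronic energy, in the gas phase.

The 2-furyl member comes to a barrier of 21.7 kcal/mol at B3LYP/def2-SVP, the ethyl member to one of 23.1 kcal/mol; between the two lies a gap of 1.4 kcal/mol, the 2-furyl member being the lower.

The barriers at B3LYP-D3(BJ)/def2-SVP are 21.7 kcal/mol for the 2-furyl member and 22.9 kcal/mol for the ethyl member: the two lie 1.2 kcal/mol apart, and the 2-furyl member has the lower barrier.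

From B3LYP/def2-SVP to B3LYP-D3(BJ)/def2-SVP the 2-furyl member's barrier moves by 0.0 kcal/mol and the ethyl member's by -0.2 kcal/mol; the ethyl member's barrier less the 2-furyl member's makes a gap of +1.4 kcal/mol before the change and of +1.2 kcal/mol after, a move of 0.2 kcal/mol.

Over 54 counted pairs, made of 45 reactions of this class, a single barrier moves by a median of 0.5 kcal/mol, the gap of a pair by a median of 0.2 kcal/mol, signs left aside; eight of ten gaps keep within 0.6 kcal/mol; of the 38 pairs whose gap is called at B3LYP/def2-SVP, the order is kept at B3LYP-D3(BJ)/def2-SVP by 37, turned round by none and too close to call for 1; this pair is one of those counted.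

Where a further pair of the class comes in, the gap at B3LYP/def2-SVP stands for the gap at B3LYP-D3(BJ)/def2-SVP, give or take 0.6 kcal/mol in eight cases of ten; against a gap's 0.2 kcal/mol, a barrier's own median move is 0.5 kcal/mol: twice as much or more; none of these numbers says how accurate either level is.

With 0.2 kcal/mol, the move of this pair's gap lies within the 0.6 kcal/mol that eight of ten keep; the pair's order holds: the 2-furyl member has the lower barrier at B3LYP/def2-SVP and at B3LYP-D3(BJ)/def2-SVP.

How often such an estimate holds was counted on some computed cases of the class; for further cases it may hold less often.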